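`C[C:1]1=[C:2](c2ncco2)[CH2:6][C:8](=[O:5])[CH2:7]1>>C[C:1]([C:2](c1ncco1)=[CH2:6])=[CH2:7].[C-:8]#[O+:5]`

`C[C:1]1=[C:2](C2CCCC2)[CH2:6][C:8](=[O:5])[CH2:7]1>>C[C:1]([C:2](C1CCCC1)=[CH2:6])=[CH2:7].[C-:8]#[O+:5]`

One class holds both reactions shown: taken from left to right as drawn, either one is a cheletropic loss of carbon monoxide from a cyclic ketone to a diene.

One group separates the two structures: C2 bears an oxazol-2-yl group in the oxazol-2-yl member and a cyclopentyl group in the cyclopentyl member. On the left-hand side of each reaction stands one molecule, a ketone whose five-membered ring runs through C1, C2, C6, C8 and C7, with a double bond between C1 and C2 and the carbonyl oxygen O5 on C8. On the right-hand side stand two molecules: an open-chain diene, with C6, C2, C1 and C7 as its chain of diene carbons, and carbon monoxide, made up of C8 and O5. The bond changes are the same for both members. C6-C8 and C7-C8 break, and the ring is gone. C6-C2 rises to a double bond, C1-C7 rises to a double bond, and C2-C1 drops to a single bond. C8-O5, drawn double on the left-hand side, is drawn triple on the right-hand side, with a formal charge on each atom. The varied group stands on C2 on each side, directly on an atom whose bonds change: in the ketone it is next to C6 and C1, and in the diene it stands on an inner carbon of the chain.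

What is compared throughout is the electronic reaction energy at B3LYP-D3(BJ)/def2-SVP; reactants and products keep their gas-phase structures, and the solvent model is applied to these in a single-point calculation; reaction energies are ranked with their signs, the more negative being the lower, and not ranked at 1.0 kcal/mol or less apart; right-hand side less left-hand side, taken between the separate, relaxed molecules of the two sides: that is either member's reaction energy.

The reaction energies in the gas phase are 35.8 kcal/mol (the oxazol-2-yl member) and 32.9 kcal/mol (the cyclopentyl member); the two differ by 2.9 kcal/mol, with the cyclopentyl member the lower.

The oxazol-2-yl member's reaction energy in a conductor-like polarizable continuum model of toluene amounts to 37.2 kcal/mol, the cyclopentyl member's to 34.2 kcal/mol, so that the cyclopentyl member lies 3.0 kcal/mol lower.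

The cyclopentyl member's reaction energy less the oxazol-2-yl member's equals the energy of an exchange on paper, in which the cyclopentyl member's reaction runs forwards and the oxazol-2-yl member's backwards.

The shifts from the gas phase to the conductor-like model of toluene are +1.4 kcal/mol (the oxazol-2-yl member) and +1.3 kcal/mol (the cyclopentyl member); the difference was -2.9 kcal/mol and becomes -3.0 kcal/mol: a change of 0.1 kcal/mol.

In this class, where 320 pairs of 264 reactions are counted, one reaction energy shifts by 1.3 kcal/mol and a pair's difference by 0.2 kcal/mol (median sizes); in eight pairs out of ten the difference changes by 0.4 kcal/mol at most; of 192 pairs with a lower member in the gas phase, that member is still the lower in the conductor-like model of toluene in 178, the other one in none, and the call is too close in 14; this pair was itself counted.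

Given a further pair from this class, no correction is applied: the difference in the gas phase is taken over in the conductor-like model of toluene, and eight times out of ten that misses by 0.4 kcal/mol or less; in 178 of the 192 ranked pairs the lower member stays the same; single reaction energies are shifted at least twice as much, 1.3 kcal/mol against 0.2 kcal/mol in the median; whether the continuum model is right in itself, these counts do not say.

Carried over unchanged, this pair's difference would be off by 0.1 kcal/mol, within the 0.4 kcal/mol allowed; and the cyclopentyl member keeps the lower reaction energy from the gas phase to the conductor-like model of toluene.

How often such an estimate holds was counted on some computed cases of the class; for further cases it may hold less often.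

With the geometries unchanged, a better level, ωB97M-V/def2-TZVP, gives gas-phase reaction energies of +29.1 kcal/mol for the oxazol-2-yl member and +27.4 kcal/mol for the cyclopentyl member.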